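Notes to self on `[CH:5]#[N+:1][O-:6].C[C:3]1=[CH:4]CCC1=O>>C[C@@:3]12C(=O)CC[C@@H:4]1[O:6][N:1]=[CH:5]2`. Start from the drawing. The dipole `[CH:5]#[N+:1][O-:6]` is a chain of three heavy atoms, C5, N1 and O6, with a hydrogen on C5, a formal plus on N1 and a formal minus on O6. The partner `C[C:3]1=[CH:4]CCC1=O` is a five-membered ring ketone. C3 carries a methyl group and is bonded to the carbonyl carbon. C4 carries a hydrogen and is bonded to a ring methylene. In the product `C[C@:3]12[CH:5]=[N:1][O:6][C@H:4]1CCC2=O` C5-C3 forms and O6-C4 forms. C3-C4 drops to a single bond, and C5-N1 drops from a triple to a double bond. The reacting atoms make a ring of five atoms at the saddle point, and C3 ends up with four carbon neighbours.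

What would one say with no numbers at hand? The forecaster reasoned that the oxygen end of the dipole should find a willing terminus at C4, next but one to the carbonyl. It thought that pushing the dipole carbon onto the methyl-bearing C3 should cost something extra. The forecaster judged that the small size of the dipole would keep that cost in check. For the energy of reaction, the forecaster argued that trading two pi bonds for two sigma bonds should release a lot, and that lost enone conjugation would take some of it back.

Convention for everything below: the level is ωB97M-V/def2-TZVP//B3LYP-D3(BJ)/def2-SVP in the gas phase and the energies are given in electronic energy, unless something else is named; a barrier is counted from the separated molecules. For the climb to the saddle point I have a 14.7 kcal/mol barrier in electronic energy above the separated molecules at ωB97M-V/def2-TZVP//B3LYP-D3(BJ)/def2-SVP in the gas phase. The blind forecast of 14.0 kcal/mol for the barrier in electronic energy above the separated molecules at ωB97M-V/def2-TZVP//B3LYP-D3(BJ)/def2-SVP in the gas phase lies 0.7 kcal/mol under the calculated value and counts as a hit. On the other side of the hill, the blind forecast of -41.0 kcal/mol for the reaction energy in electronic energy between the separate, relaxed molecules of the two sides at ωB97M-V/def2-TZVP//B3LYP-D3(BJ)/def2-SVP in the gas phase lies 2.8 kcal/mol over the calculated value.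

Now the question of where the count starts. The two partners can sit in a complex, and from that zero the same saddle point stands as a 20.0 kcal/mol barrier in electronic energy above the complex of the two partners at ωB97M-V/def2-TZVP//B3LYP-D3(BJ)/def2-SVP in the gas phase. At the geometry's own level, counted from the complex of the two partners the barrier in electronic energy at B3LYP-D3(BJ)/def2-SVP in the gas phase is 7.0 kcal/mol higher than counted from the separated molecules. One caution: in a basis of this size each partner borrows the other's basis functions once the two are close, which lowers the complex and the transition state by a few kcal/mol against the separated molecules (basis-set superposition).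

Next the level, with geometries frozen: keeping the structures of the saddle point and of the minima on both sides as B3LYP-D3(BJ)/def2-SVP gave them, the barrier in electronic energy above the separated molecules in the gas phase is 10.6 kcal/mol at B3LYP-D3(BJ)/def2-SVP, 17.5 kcal/mol at M06-2X/def2-TZVP, 10.5 kcal/mol at PBE0-D3(BJ)/def2-SVP, 14.1 kcal/mol at ωB97X-D/def2-SVP and 14.7 kcal/mol at ωB97M-V/def2-TZVP. Taken one by one, going from B3LYP-D3(BJ)/def2-SVP to M06-2X/def2-TZVP//B3LYP-D3(BJ)/def2-SVP, in electronic energy in the gas phase, raises the barrier, counted from the separated molecules, by 6.9 kcal/mol. Also, going from B3LYP-D3(BJ)/def2-SVP to ωB97X-D/def2-SVP//B3LYP-D3(BJ)/def2-SVP, in electronic energy in the gas phase, raises the barrier, counted from the separated molecules, by 3.5 kcal/mol. Finally, going from B3LYP-D3(BJ)/def2-SVP to PBE0-D3(BJ)/def2-SVP//B3LYP-D3(BJ)/def2-SVP, in electronic energy in the gas phase, moves the barrier, counted from the separated molecules, by 0.1 kcal/mol, which counts as about the same.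

Then the medium. For the polar solvent model, going from the gas phase to a conductor-like polarizable continuum model of acetonitrile at B3LYP-D3(BJ)/def2-SVP, in electronic energy, raises the barrier, counted from the separated molecules, by 2.3 kcal/mol, and going from the gas phase to the SMD (solvation model based on density) continuum model of acetonitrile at B3LYP-D3(BJ)/def2-SVP, in electronic energy, raises the barrier, counted from the separated molecules, by 1.8 kcal/mol. For the other solvent, going from the gas phase to a conductor-like polarizable continuum model of toluene at B3LYP-D3(BJ)/def2-SVP, in electronic energy, raises the barrier, counted from the separated molecules, by 1.2 kcal/mol, and going from the gas phase to the SMD (solvation model based on density) continuum model of toluene at B3LYP-D3(BJ)/def2-SVP, in electronic energy, raises the barrier, counted from the separated molecules, by 1.5 kcal/mol.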